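Two small molecules go in, and the drawing shows what sits where: `CC[N:7]=[N+:5]=[N-:8].COC[C:9](C)=[CH2:6]>>CC[N:7]1[N:5]=[N:8][C@:9](C)(COC)[CH2:6]1`. On the azide, N7 carries the ethyl group, N5 stands in the middle and N8 is the bare end. On the alkene, C6 is a methylene end with only hydrogens on it, while C9 carries a methyl group and a methoxymethyl group.

The step drawn here, read from left to right, is a 1,3-dipolar cycloaddition of an azide to an alkene.

Two bonds form, N7-C6 and N8-C9. N7-N5 drops to a single bond, and C6-C9 drops to a single bond. In the product, N7, N5, N8, C9 and C6 make a five-membered ring, with the ethyl group on N7 and both groups of the alkene still on C9. The reacting atoms at the saddle point form a ring of five atoms.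

That saddle point and the minima on both sides were optimised at B3LYP-D3(BJ)/def2-SVP, and every other level here is a single point on those geometries. Anyone planning with these numbers has three questions. How high is the climb from the two separate molecules to the saddle point? How far apart do the levels put that climb? And how much energy separates the two sides of the step?

What follows is electronic energy at B3LYP-D3(BJ)/def2-SVP in the gas phase, with each barrier counted from the separated molecules, wherever nothing else is named. The count starts with a barrier of 14.3 kcal/mol in electronic energy above the separated molecules at B3LYP-D3(BJ)/def2-SVP in the gas phase. One functional with a second basis set gives a barrier of 13.4 kcal/mol in electronic energy above the separated molecules at B3LYP-D3(BJ)/6-31G(d)//B3LYP-D3(BJ)/def2-SVP in the gas phase. Next comes the other functional, with its own basis set, and with it a barrier of 22.6 kcal/mol in electronic energy above the separated molecules at ωB97X-D/def2-TZVP//B3LYP-D3(BJ)/def2-SVP in the gas phase.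

Now the two ends of the step. The level of the geometry gives a reaction energy of -30.3 kcal/mol in electronic energy between the separate, relaxed molecules of the two sides at B3LYP-D3(BJ)/def2-SVP in the gas phase. The second basis set gives a reaction energy of -31.1 kcal/mol in electronic energy between the separate, relaxed molecules of the two sides at B3LYP-D3(BJ)/6-31G(d)//B3LYP-D3(BJ)/def2-SVP in the gas phase. The other functional gives a reaction energy of -29.6 kcal/mol in electronic energy between the separate, relaxed molecules of the two sides at ωB97X-D/def2-TZVP//B3LYP-D3(BJ)/def2-SVP in the gas phase.

Back to the climb, with each single-point level set beside the level of the geometry. For the second basis set, in electronic energy in the gas phase, the change from B3LYP-D3(BJ)/def2-SVP to B3LYP-D3(BJ)/6-31G(d)//B3LYP-D3(BJ)/def2-SVP moves the barrier, counted from the separated molecules, by 0.9 kcal/mol: the two values count as about the same. For the other functional, in electronic energy in the gas phase, the change from B3LYP-D3(BJ)/def2-SVP to ωB97X-D/def2-TZVP//B3LYP-D3(BJ)/def2-SVP raises the barrier, counted from the separated molecules, by 8.3 kcal/mol.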